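How does this step run, bond by bond: `C1CC1[C:6]#[CH:3].C1CO[BH:5]O1>>C1CO[B:5]([C:6](C2CC2)=[CH2:3])O1`?

Let us begin with the bonds. C6-B5 forms, C3-H5 forms, and B5-H5 breaks. Read the labels on both sides of the arrow: the boron atom ends up on C6 and the hydrogen H5 ends up on C3, so the two new bonds land on the two carbons of one triple bond.

As drawn, from left to right, this step is a hydroboration of an alkyne by a free monomeric borane, boron and hydrogen adding to one side over four centres. Partner A is `[CH:3]#[C:6]C1CC1`, which bears C3 and C6, and partner B is `[BH:5]1OCCO1`, which bears B5 and H5.

Now look at what sits on the reacting atoms. C6 carries a cyclopropyl ring. C3 carries a hydrogen of its own, which stays there, so the product has a methylene end at C3. B5 stands between two oxygen atoms and carries H5. The ring of partner B has five members.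

That leaves several things open. How long are the three bonds at the saddle point? Has one of the new bonds come further than the other? Which partner gives electrons, and which one pays for the bending? How high is the top, and where does the step end?

Start with the geometry. The saddle point shows 1.75 Å for C6-B5 and 1.66 Å for C3-H5 and 1.27 Å for B5-H5 at the transition state. To judge these lengths, set them beside the ends of the path: the breaking bond starts from B5-H5 at 1.20 Å at the reactant end of the path, and the new bonds end as C6-B5 at 1.56 Å at the product end of the path and C3-H5 at 1.09 Å.

For a second measure, by bond order is meant the Wiberg bond order in the IAO basis, by charge the IAO charge, at B3LYP-D3(BJ)/def2-SVP. On that measure, C6-B5 stands at 52% of its change in bond order at the transition state, C3-H5 stands at 19% of its change in bond order, and B5-H5 stands at 33% of its change in bond order. So which new bond has come further? At the transition state, C3-H5 is less advanced than C6-B5: the bond order of C6-B5 at the transition state, 0.52, is larger than that of C3-H5, 0.18.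

Where does the structure lie between the two ends? On average the three forming and breaking bonds stand at 35% of their change in bond order at the transition state, and this is an early transition state. Does the path have more than one stage? Along the path the bonds change in one stage.

What moves as the system crosses the saddle point? The structure has a single imaginary frequency of 643i cm-1, and of the stretching of the three forming and breaking bonds in the imaginary mode, C3-H5 makes up 81%.

Which partner gives electrons? Partner A has given up 0.21 e of charge at the transition state, and partner B has taken up 0.21 e of charge at the transition state.

Now the energies. For these, unless something else is named, an energy here is an electronic energy at ωB97M-V/def2-TZVP on geometries from B3LYP-D3(BJ)/def2-SVP in the gas phase and a barrier is counted from the separated molecules. How high is the top of the climb? The calculation gives a 33.9 kcal/mol barrier above the separated molecules, in electronic energy at ωB97M-V/def2-TZVP//B3LYP-D3(BJ)/def2-SVP in the gas phase.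

Which partner pays for reaching that shape? Bending each one into its saddle-point geometry has a price, and the electronic distortion energy of partner B at B3LYP-D3(BJ)/def2-SVP in the gas phase, 29.7 kcal/mol, is larger than that of partner A, 7.1 kcal/mol. And once bent, how do the two partners interact? The saddle point holds an electronic interaction energy of -5.6 kcal/mol between the two distorted partners at the transition state at B3LYP-D3(BJ)/def2-SVP in the gas phase.

Where does the step end? It ends at the product, with a -48.1 kcal/mol reaction energy between the separate, relaxed molecules of the two sides, in electronic energy at ωB97M-V/def2-TZVP//B3LYP-D3(BJ)/def2-SVP in the gas phase.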